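I start at the reactant end, with the two molecules as drawn: `COC(=O)[N:1]=[N+:6]=[N-:4].C=CCN1C(=O)[CH:3]=[CH:8]C1=O>>C=CCN1C(=O)[C@H:3]2[N:1](C(=O)OC)[N:6]=[N:4][C@H:8]2C1=O`. I take the azide. N1 carries the ester group. N6 is the central nitrogen, with a formal plus charge. N4 is the terminal nitrogen, with a formal minus charge.

Now the other molecule. Its five-membered ring holds one nitrogen, two carbonyl carbons, C3 and C8. C3 and C8 share the ring's double bond. Each of them carries one hydrogen and is bonded to a carbonyl carbon. The ring nitrogen carries the allyl group, and the double bond of that group is drawn unchanged on the product side.

As drawn, from left to right, this step is a 1,3-dipolar cycloaddition of an azide to an alkene.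

I mark the changes in the drawing. N1-C3 forms. N4-C8 forms. So two bonds form, and N1, N6, N4, C8 and C3 close a new five-membered ring. That ring shares C3-C8 with the imide ring. N1-N6 drops to a single bond. C3-C8 drops to a single bond. N6-N4 is drawn double on both sides. On the product side, N6 and N4 carry no formal charge. I commit to this reading of the structures.

Now I need a scale for energies and bonds. What follows is electronic energy at B3LYP-D3(BJ)/def2-SVP in the gas phase, with each barrier counted from the complex of the two partners, wherever nothing else is named. The bond orders are of Wiberg's kind, in the IAO basis.

I look at the pair N1 and C3, then at the pair N4 and C8. 3% of the way along the stretch of the path in which the bonds change, the electronic energy at B3LYP-D3(BJ)/def2-SVP in the gas phase lies 11.0 kcal/mol above the complex of the two partners; N1-C3 measures 2.49 Å (bond order 0.06), N4-C8 measures 2.67 Å (0.05).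

Where does the transition state lie? The transition state lies at 48% of the stretch of the path in which the bonds change.

How high does it stand? The calculation gives a 21.9 kcal/mol barrier at B3LYP-D3(BJ)/def2-SVP in the gas phase, in electronic energy, above the complex of the two partners. Beside it stands a 27.0 kcal/mol barrier at ωB97M-V/def2-TZVP//B3LYP-D3(BJ)/def2-SVP in the gas phase, in electronic energy, above the complex of the two partners.

How far have the two forming bonds come at the transition state? The two forming bonds have made 38% of their change in bond order at the transition state, on average: by that measure (under 40% early, over 60% late) it is early; where it lies on the way, in per cent of the stretch, is another measure.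

I move on along the path. Again I look at N1 and C3, then at N4 and C8. 75% of the way along the stretch of the path in which the bonds change, the electronic energy at B3LYP-D3(BJ)/def2-SVP in the gas phase lies 11.2 kcal/mol above the complex of the two partners; N1-C3 measures 1.74 Å (bond order 0.73), N4-C8 measures 1.86 Å (0.70).

The path goes on beyond the point at 75% of that stretch: the energy there is still 25.9 kcal/mol above the minimum at the product end of the path. In the calculation the step comes out at a -14.7 kcal/mol reaction energy at B3LYP-D3(BJ)/def2-SVP in the gas phase, in electronic energy, between the minima at the two ends of the path.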